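`CC[N+:6](=[CH2:5])[O-:2].CCC[C:4]#[N:3]`

What does exchanging the propyl group on the nitrile carbon C4 for an oxazol-2-yl group do to the addition of that nitrile to `C=[N+]([O-])CC`?

Both reactions share one partner and one pattern of bonds. The partner is `CC[N+:6](=[CH2:5])[O-:2]`: a methylene carbon C5 is double-bonded to N6, and N6 carries the ethyl group, a formal plus charge and O2 with its formal minus charge. The nitrile offers C4 triple-bonded to N3. With the propyl group the reaction is `CC[N+:6](=[CH2:5])[O-:2].CCC[C:4]#[N:3]>>CCC[C:4]1=[N:3][CH2:5][N:6](CC)[O:2]1`, and with the oxazol-2-yl group it is `CC[N+:6](=[CH2:5])[O-:2].c1coc([C:4]#[N:3])n1>>CC[N:6]1[CH2:5][N:3]=[C:4](c2ncco2)[O:2]1`. In each, C5-N3 forms and O2-C4 forms, so a ring of five atoms closes: C4, N3, C5, N6 and O2. C5-N6 drops to a single bond, and N3-C4 is drawn as a double bond in the product.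

The one difference is the group on C4. That atom gains a bond in this step, so the change sits directly on a reacting atom, with N3 as its neighbour. Three questions arise. How high is the barrier with each group? How long is O2-C4, the new bond at the changed atom, in each transition state? And what of C5-N3, the new bond that reaches the neighbour of C4?

Start with the barrier. What follows is electronic energy at ωB97M-V/def2-TZVP on geometries from B3LYP-D3(BJ)/def2-SVP in the gas phase wherever nothing else is named, with each barrier counted from the separated molecules. In the calculation, from the oxazol-2-yl member to the propyl member the barrier in electronic energy above the separated molecules at ωB97M-V/def2-TZVP//B3LYP-D3(BJ)/def2-SVP in the gas phase goes up by 3.1 kcal/mol, from 10.7 kcal/mol to 13.8 kcal/mol.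

Now the two transition states, where the reacting atoms form a ring of five atoms in each member. Bond orders are Wiberg bond orders in the IAO basis, at B3LYP-D3(BJ)/def2-SVP. The bond on C4 is the place to begin. For this bond, O2-C4 at the transition state of the propyl member, 1.90 Å, is longer than that bond at the transition state of the oxazol-2-yl member, 1.86 Å. The propyl saddle point has C5-N3 at 2.05 Å and O2-C4 at 1.90 Å at the transition state of the propyl member. The oxazol-2-yl saddle point has C5-N3 at 2.07 Å and O2-C4 at 1.86 Å at the transition state of the oxazol-2-yl member. Turning to C5-N3 and to the progress of the step as a whole, the two members are about the same in the C5-N3 distance, the mean share of their change in bond order that the two forming bonds have made and the synchronicity, all at the transition state.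

How evenly do the two new bonds develop within each member? At the transition state of the propyl member, O2-C4 and C5-N3 are about equally far along, and O2-C4 and C5-N3 are about equally far along at the transition state of the oxazol-2-yl member. On the path as a whole, the transition state is early in both members.

The step ends in the ring compounds `CCCC1=NCN(CC)O1` and `CCN1CN=C(c2ncco2)O1`. For these two end points, the reaction energy in electronic energy between the separate, relaxed molecules of the two sides at ωB97M-V/def2-TZVP//B3LYP-D3(BJ)/def2-SVP in the gas phase for the propyl member, -26.8 kcal/mol, is higher than that for the oxazol-2-yl member, -31.1 kcal/mol. Finally, the barrier in electronic energy above the separated molecules at B3LYP-D3(BJ)/def2-SVP in the gas phase for the propyl member, 10.6 kcal/mol, is higher than that for the oxazol-2-yl member, 7.6 kcal/mol.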